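What would somebody think on seeing `CC(=O)C(C)C(N)N` and `O` set beside `CC(O)C(C)(O)C(N)N`? The forecaster pictured a shift of the diaminomethyl group joined to an addition of water. It reasoned that neutral molecules with no acid or base to help should meet a large barrier. The forecaster thought that a plain addition of water to a ketone would be costly by itself, and that carrying a carbon migration in the same transition state would cost more. In the forecaster's view the two amino groups on the migrating carbon would be the only real help.

Where would the transition state lie? The forecaster reasoned that the bonds traded between the two sides should nearly balance, so that the reaction should be close to thermoneutral. From that it inferred a central transition state. The forecaster concluded that the proton should be roughly shared between the two oxygens, and it expected the forming bond to be slightly the longer of the two.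

Which bonds change as drawn? The labelled reaction is `C[C:9](=[O:7])[CH:6](C)[CH:3](N)N.[OH2:4]>>C[C:9]([OH:7])([CH:3](N)N)[CH:6](C)[OH:4]`. C9-C3 forms and C3-C6 breaks. C6-O4 forms. O4-H4 breaks and O7-H4 forms. In the reactant C9 and O7 are drawn with a double bond, in the product with a single one. The reacting atoms form a ring of six atoms at the saddle point.

What does that ring look like at the saddle point? The calculation gives C9-C3 at 1.82 Å and C6-O4 at 2.19 Å and O7-H4 at 1.50 Å and C3-C6 at 2.44 Å and O4-H4 at 1.05 Å at the transition state.

How far has each bond changed there? A word on terms comes before the answer: by bond order is meant the Wiberg bond order in the IAO basis, by charge the IAO charge, at B3LYP-D3(BJ)/def2-SVP on the data set's geometries. For the migrating carbon the calculation gives a bond order of 0.15 for C3-C6 at the transition state and a bond order of 0.58 for C9-C3. On how far these have come: C3-C6 has made 84% of its change in bond order, and C9-C3 has made 62% of its change in bond order. On the pair: at the transition state, C3-C6 is further along than C9-C3.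

And the water? The calculation gives a bond order of 0.26 for C6-O4 at the transition state, and on the carbon-oxygen bond against the new carbon-carbon bond, at the transition state, C6-O4 is less advanced than C9-C3. For the proton, O4-H4 and O7-H4 are about equally far along at the transition state. The carbonyl bond shows a bond order of 1.17 for C9-O7 at the transition state. Over the whole ring, on average the several forming and breaking bonds stand at 47% of their change in bond order, and the calculation gives a synchronicity of 0.72 at the transition state.

Where does the charge sit? The calculation finds O7 with a charge of -0.68 e at the transition state and O4 with a charge of -0.64 e, with the proton between them as H4 with a charge of 0.33 e. The three carbons appear as C3 with a charge of 0.10 e, C6 with a charge of 0.08 e and C9 with a charge of 0.23 e.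

How high is the barrier? A convention is needed: unless something else is named, an energy here is an electronic energy at B3LYP-D3/TZVP in the gas phase, and a barrier is counted from the separate reactants, each as the data set optimised it on its own. Bond orders and charges are ours, at B3LYP-D3(BJ)/def2-SVP on the geometries of the RGD1 data set; the energies are that set's own, at B3LYP-D3/TZVP; the set assigned the saddle point to this reaction with a trained classifier, and it reports no path followed from it at a DFT level. The calculation gives a barrier of 59.2 kcal/mol in electronic energy at B3LYP-D3/TZVP in the gas phase (above the separate reactants, each as the data set optimised it on its own).

How do the two sides compare? The calculation gives a 1.5 kcal/mol reaction energy in electronic energy at B3LYP-D3/TZVP in the gas phase (between the molecules of the two sides, each as the data set optimised it on its own). For the way back it gives a 57.7 kcal/mol reverse barrier in electronic energy at B3LYP-D3/TZVP in the gas phase (above the product as the data set optimised it on its own).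

What became of the forecast, item by item? On the barrier: the blind forecast of 62.0 kcal/mol for the barrier in electronic energy at B3LYP-D3/TZVP in the gas phase (above the separate reactants, each as the data set optimised it on its own) came out 2.8 kcal/mol too high. On the place of the saddle point: the blind forecast that the transition state would be central holds: the saddle point is central. On the breaking bond of the proton: the blind forecast of 1.20 Å for O4-H4 at the transition state came out 0.15 Å too long, which counts as a hit. On its forming bond: the forecast of 1.25 Å for O7-H4 came out 0.25 Å too short.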